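What sits on the reacting atoms? In `Cl[C:8]1=[CH:7][CH:4]=[CH:5]C1.c1coc([CH:9]=[O:2])n1>>Cl[C@:8]12C[C@H:5]([CH:4]=[CH:7]1)[C@@H:9](c1ncco1)[O:2]2`, a chlorine atom stands on C8, one end of the carbon run C8, C7, C4, C5. A methylene group joins C8 and C5 in a five-membered ring. In the second molecule, C9 carries O2 as a carbonyl group and also bears an oxazole ring.

As drawn, from left to right, this step is a hetero-Diels-Alder reaction of a diene with a heterodienophile.

Which bonds change? Two new bonds form, C5-C9 and C8-O2. C4-C7 rises to a double bond, and C5-C4, C7-C8 and C9-O2 each drop to a single bond. The reacting atoms form a ring of six atoms at the exo transition state.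

How high should the climb be? The forecaster reasoned that a carbonyl group would be a poor partner for a simple hydrocarbon diene. The forecaster argued that the strong carbon-oxygen double bond and its low orbitals would weaken the overlap. The forecaster judged that the oxazole ring should help somewhat, and that the locked diene should keep the geometric cost small. The barrier was thought to stand above that of an ordinary alkene cycloaddition.

And the energy of the whole step? The forecaster reasoned that one carbon-carbon and one carbon-oxygen pi bond would be traded for two single bonds. The step was expected to run downhill, though by less than an all-carbon case.

What does the saddle point cost? What follows is electronic energy at ωB97M-V/def2-TZVP on geometries from B3LYP-D3(BJ)/def2-SVP in the gas phase, with each barrier counted from the separated molecules, wherever nothing else is named. The calculation gives a barrier that comes to 17.9 kcal/mol in electronic energy above the separated molecules at ωB97M-V/def2-TZVP//B3LYP-D3(BJ)/def2-SVP in the gas phase. The blind forecast of 24.0 kcal/mol for the barrier in electronic energy above the separated molecules at ωB97M-V/def2-TZVP//B3LYP-D3(BJ)/def2-SVP in the gas phase proved 6.1 kcal/mol too high.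

What do the other kinds of energy make of this saddle point? Zero-point energy brings a barrier that comes to 19.7 kcal/mol in electronic energy with zero-point energy above the separated molecules at ωB97M-V/def2-TZVP//B3LYP-D3(BJ)/def2-SVP in the gas phase. Enthalpy brings a barrier that comes to 18.9 kcal/mol in enthalpy above the separated molecules at ωB97M-V/def2-TZVP//B3LYP-D3(BJ)/def2-SVP in the gas phase. The harmonic treatment next yields a barrier that comes to 33.0 kcal/mol in free energy (harmonic, 1 atm) above the separated molecules at ωB97M-V/def2-TZVP//B3LYP-D3(BJ)/def2-SVP in the gas phase.

The treatment of low modes after Grimme gives each vibration an entropy between that of a harmonic oscillator and that of a free rotor, closer to the rotor the softer the vibration, while zero-point energy and enthalpy stay harmonic. With it the calculation arrives at a barrier that comes to 33.6 kcal/mol in free energy (low modes after Grimme, 1 atm) above the separated molecules at ωB97M-V/def2-TZVP//B3LYP-D3(BJ)/def2-SVP in the gas phase.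

The standard state is the last thing to change. The harmonic route then ends at a barrier that comes to 31.1 kcal/mol in free energy (harmonic, 1 M) above the separated molecules at ωB97M-V/def2-TZVP//B3LYP-D3(BJ)/def2-SVP in the gas phase. The route after Grimme ends at a barrier that comes to 31.7 kcal/mol in free energy (low modes after Grimme, 1 M) above the separated molecules at ωB97M-V/def2-TZVP//B3LYP-D3(BJ)/def2-SVP in the gas phase.

What does the level of theory do? On the geometries optimised at B3LYP-D3(BJ)/def2-SVP, the saddle point's and those of the minima on both sides, the barrier in electronic energy above the separated molecules in the gas phase comes to 15.4 kcal/mol at B3LYP-D3(BJ)/def2-SVP, 19.4 kcal/mol at B3LYP-D3(BJ)/def2-TZVP, 17.8 kcal/mol at ωB97X-D/def2-SVP and 17.9 kcal/mol at ωB97M-V/def2-TZVP. Set against the geometry's own level, going from B3LYP-D3(BJ)/def2-SVP to B3LYP-D3(BJ)/def2-TZVP//B3LYP-D3(BJ)/def2-SVP, in electronic energy in the gas phase, raises the barrier, counted from the separated molecules, by 4.0 kcal/mol. For the other functional, going from B3LYP-D3(BJ)/def2-SVP to ωB97X-D/def2-SVP//B3LYP-D3(BJ)/def2-SVP, in electronic energy in the gas phase, raises the barrier, counted from the separated molecules, by 2.4 kcal/mol.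

What do solvent models do? In the first of four, going from the gas phase to a conductor-like polarizable continuum model of acetonitrile at B3LYP-D3(BJ)/def2-SVP, in electronic energy, moves the barrier, counted from the separated molecules, by 0.2 kcal/mol: the two values count as about the same. In the second, going from the gas phase to the SMD (solvation model based on density) continuum model of acetonitrile at B3LYP-D3(BJ)/def2-SVP, in electronic energy, moves the barrier, counted from the separated molecules, by 0.3 kcal/mol: the two values count as about the same. In the third, going from the gas phase to a conductor-like polarizable continuum model of toluene at B3LYP-D3(BJ)/def2-SVP, in electronic energy, moves the barrier, counted from the separated molecules, by 0.0 kcal/mol: the two values count as about the same. In the fourth, going from the gas phase to the SMD (solvation model based on density) continuum model of toluene at B3LYP-D3(BJ)/def2-SVP, in electronic energy, moves the barrier, counted from the separated molecules, by 0.9 kcal/mol: the two values count as about the same.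

Where does the step lead? The step has a reaction energy of -3.3 kcal/mol in electronic energy between the minima at the two ends of the path at B3LYP-D3(BJ)/def2-SVP in the gas phase. The path shows a reaction energy of -10.4 kcal/mol in electronic energy between the minima at the two ends of the path at ωB97M-V/def2-TZVP//B3LYP-D3(BJ)/def2-SVP in the gas phase. The calculation reports a reaction energy of -13.8 kcal/mol in electronic energy between the separate, relaxed molecules of the two sides at ωB97M-V/def2-TZVP//B3LYP-D3(BJ)/def2-SVP in the gas phase. The blind forecast of -17.0 kcal/mol for the reaction energy in electronic energy between the separate, relaxed molecules of the two sides at ωB97M-V/def2-TZVP//B3LYP-D3(BJ)/def2-SVP in the gas phase proved 3.2 kcal/mol too low.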